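In the reaction `COC(=O)c1ccc([C:8]#[N+:9][N-:5][C:2](C)=[O:3])cc1>>COC(=O)c1ccc(-[c:8]2[n:9][n:5][c:2](C)[o:3]2)cc1`, C8 bears an aryl ring that carries a methyl ester group in the para position, and C2 bears a methyl group and a double bond to O3. Reading along the reactant from the aryl ring gives an open chain of five atoms: C8, triple-bonded to N9; N9, with a formal positive charge and a single bond to N5; N5, with a formal negative charge and a single bond to C2; then C2 and O3. The two ends of this chain are C8 and O3. Reactant and product contain the same atoms, and no hydrogen moves, so the change is a closure of the chain on itself. C8-O3 is the new bond, and the rest of the change can be read from a count of bonds at each atom. C8 has four bonds as drawn, one to the aryl ring and three to N9, so the new bond at C8 takes the place of one of those three, and C8-N9 falls from a triple to a double bond. O3 keeps two bonds in all, so C2-O3 drops to a single bond. C2 needs its fourth bond again, so N5-C2 rises to a double bond. The product holds a five-membered ring of two carbons, two adjacent nitrogens and one oxygen, with the aryl ring and the methyl group as its two substituents, and every atom in it is free of formal charge.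

No structure was relaxed in a solvent: each number there rests on single points at the gas-phase geometries and is set against the gas phase; energies are electronic, at B3LYP-D3(BJ)/def2-SVP, the barrier counted from the minimum at the reactant end of the path; 0.5 kcal/mol or less counts as about the same. For this ring closure the calculation gives a barrier of 6.0 kcal/mol in the gas phase. In acetonitrile the conductor-like model raises the barrier by 1.3 kcal/mol and SMD raises it by 1.4 kcal/mol. C2 keeps its methyl group throughout the step. In toluene the conductor-like model raises the barrier by 0.7 kcal/mol and SMD raises it by 1.3 kcal/mol. The ester group stands unchanged in the product. Acetonitrile leaves the barrier 0.6 kcal/mol above where toluene leaves it, both in the conductor-like model. By charge is meant the IAO charge. As drawn, C8 is the carbon bearing the aryl ring, N9 and N5 are the two nitrogens, C2 is the carbon bearing the methyl group and O3 is the oxygen on C2; C8-O3 forms, N5-C2 rises to a double bond, C8-N9 falls from a triple to a double bond and C2-O3 drops to a single bond. Signs aside, the labelled atoms bear about as much charge at the transition state as at the reactant end of the path. Of every 100 steps computed alike whose labelled atoms bear about as much charge, signs aside, at the transition state, acetonitrile in the conductor-like model lowers the barrier in 46, leaves it about the same in 36 and raises it in 18: this step is one of the 18 with the higher barrier; in SMD acetonitrile raises this step's barrier.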